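`C[N+:5](=[CH2:4])[N-:7]C(=O)C(F)(F)F.C/[CH:3]=[CH:9]\OC(F)(F)F`

Start with what you can see on the drawing. C4 is a methylene end bound to N5, N5 carries a methyl group and a positive charge, and N7 carries a negative charge and a trifluoroacetyl group. On the other molecule, C3 bears a methyl group and C9 bears a trifluoromethoxy group. Here is the whole step: `C[N+:5](=[CH2:4])[N-:7]C(=O)C(F)(F)F.C/[CH:3]=[CH:9]\OC(F)(F)F>>C[N:5]1[CH2:4][C@H:3](C)[C@H:9](OC(F)(F)F)[N:7]1C(=O)C(F)(F)F`. As drawn, from left to right, this step is a 1,3-dipolar cycloaddition of an azomethine imine to an alkene.

What must change? Two bonds form, C4-C3 and N7-C9. C4-N5 drops to a single bond, and C3-C9 drops to a single bond. The product holds a five-membered ring.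

What would you expect from these structures alone? The forecaster reasoned that the trifluoroacetyl group would stabilise the dipole and raise the barrier somewhat. It reasoned that the methyl and trifluoromethoxy groups of the alkene would add a further cost. On the whole step the forecaster reasoned that the two new bonds should outweigh the two pi bonds lost. The forecaster thought that the lost stabilisation of the dipole and the cost of the new ring would trim that gain. The step should still run downhill.

How high is the climb? Fix the count before you answer: unless something else is named, barriers are counted from the separated molecules and given in electronic energy, in the gas phase, at ωB97M-V/def2-TZVP//B3LYP-D3(BJ)/def2-SVP. The calculation finds a barrier of 14.1 kcal/mol in electronic energy above the separated molecules at ωB97M-V/def2-TZVP//B3LYP-D3(BJ)/def2-SVP in the gas phase. As for the height of that climb, the blind forecast of 18.0 kcal/mol for the barrier in electronic energy above the separated molecules at ωB97M-V/def2-TZVP//B3LYP-D3(BJ)/def2-SVP in the gas phase turned out 3.9 kcal/mol too high.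

Is that the only number you can call the barrier? Go through the kinds of energy one at a time. Zero-point energy comes in with a barrier of 15.2 kcal/mol in electronic energy with zero-point energy above the separated molecules at ωB97M-V/def2-TZVP//B3LYP-D3(BJ)/def2-SVP in the gas phase. Next in line stands a barrier of 14.8 kcal/mol in enthalpy above the separated molecules at ωB97M-V/def2-TZVP//B3LYP-D3(BJ)/def2-SVP in the gas phase.

The free energy of activation is the free-energy difference between the saddle point and the reactants, the quantity that enters the rate of a step at a given temperature. The harmonic treatment yields a barrier of 29.8 kcal/mol in free energy (harmonic, 1 atm) above the separated molecules at ωB97M-V/def2-TZVP//B3LYP-D3(BJ)/def2-SVP in the gas phase. Treat the low modes after Grimme and you reach a barrier of 30.2 kcal/mol in free energy (low modes after Grimme, 1 atm) above the separated molecules at ωB97M-V/def2-TZVP//B3LYP-D3(BJ)/def2-SVP in the gas phase. Change the standard state as well and you arrive at a barrier of 28.4 kcal/mol in free energy (low modes after Grimme, 1 M) above the separated molecules at ωB97M-V/def2-TZVP//B3LYP-D3(BJ)/def2-SVP in the gas phase.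

From where do you count? So far every figure started at the separated molecules. The two partners can also sit together as a complex, and that minimum is a starting point of its own. From it you read a barrier of 16.4 kcal/mol in electronic energy above the complex of the two partners at ωB97M-V/def2-TZVP//B3LYP-D3(BJ)/def2-SVP in the gas phase. Turn to free energy once more and you find a barrier of 18.8 kcal/mol in free energy (low modes after Grimme, 1 M) above the complex of the two partners at ωB97M-V/def2-TZVP//B3LYP-D3(BJ)/def2-SVP in the gas phase.

Where does the step lead? The molecules end at a reaction energy of -47.0 kcal/mol in electronic energy between the separate, relaxed molecules of the two sides at ωB97M-V/def2-TZVP//B3LYP-D3(BJ)/def2-SVP in the gas phase. The blind forecast of -31.0 kcal/mol for the reaction energy in electronic energy between the separate, relaxed molecules of the two sides at ωB97M-V/def2-TZVP//B3LYP-D3(BJ)/def2-SVP in the gas phase turned out 16.0 kcal/mol too high. The path shows a reaction energy of -39.7 kcal/mol in electronic energy between the minima at the two ends of the path at ωB97M-V/def2-TZVP//B3LYP-D3(BJ)/def2-SVP in the gas phase.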